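The step as drawn is `c1(NCc2ccccc2)ccc(OC[CH:7]=[CH2:8])[c:2]c1[N+](=O)[O-]>>O1c2ccc(NCc3ccccc3)c([c:2]2[C@@H:7](C1)[CH2:8])[N+]([O-])=O`. C2 is the ring carbon drawn as the radical centre, and it carries no hydrogen. Its two ring neighbours bear the nitro group and the oxygen that carries the allyl group. That oxygen reaches C7 through one methylene group, and C7 is joined to the terminal methylene carbon C8. The benzylamino group stands on the ring carbon next to the one with the nitro group.

The drawing shows an attack of an aryl radical on an allyl group that closes a five-membered ring.

Which bonds change? C7-C2 forms, and C8-C7 turns into a single bond. No bond breaks as drawn. In the product C8 is the radical centre.

What do these two bonds measure on either side of the transition state? The double bond of the allyl group gives the reference: C8-C7 at 1.32 Å at the path's start. The new ring gives C7-C2 measuring 1.52 Å at the path's end, beside C8-C7 of length 1.48 Å at the path's product end.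

How long are the same two bonds at the saddle point? The optimised structure has C7-C2 measuring 2.32 Å in the transition state and C8-C7 at 1.34 Å at the saddle point.

How high is the climb, and where does the step finish? As for the energies, counting starts at the minimum at the start of the path, with gas-phase free energy (low modes treated after Grimme, at 298 K and 1 atm). OrbMol v2 (a neural network potential) produced both energies and geometries. For the climb, the calculation arrives at a barrier that comes to 2.7 kcal/mol. For the whole step, the result is a reaction energy that comes to -30.7 kcal/mol from start to end of the path. The barrier is that of a single starting conformer. The potential imitates ωB97M-V in def2-TZVPD.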